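Which number is the barrier of this step, when one saddle point can be quoted in several ways?

Begin with the bonds in the drawing, `C[C:1]#[N+:6][CH2-:2].COC(OC)/[CH:7]=[CH:3]\C>>COC(OC)[C@H:7]1[CH2:2][N:6]=[C:1](C)[C@H:3]1C`. C1-C3 and C2-C7 are the two bonds that form, C1-N6 drops from a triple to a double bond, and C3-C7 drops to a single bond. The drawn product carries a five-membered ring of one nitrogen and four carbons. As drawn, from left to right, this step is a 1,3-dipolar cycloaddition of a nitrile ylide to an alkene.

That leaves three open questions. How high does the saddle point stand above the two separated molecules? What becomes of that height when the kind of energy changes? And what becomes of it when the method changes on the same geometries?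

Fix the reference before any number: here the level is ωB97M-V/def2-TZVP//B3LYP-D3(BJ)/def2-SVP in the gas phase, energies are told in electronic energy and a barrier is measured from the separated molecules, save where something else is named. The step then has a 5.3 kcal/mol barrier at ωB97M-V/def2-TZVP//B3LYP-D3(BJ)/def2-SVP in the gas phase, in electronic energy, above the separated molecules.

Now walk through the kinds of energy, starting from that bare electronic value. Zero-point energy comes next, with a 6.4 kcal/mol barrier at ωB97M-V/def2-TZVP//B3LYP-D3(BJ)/def2-SVP in the gas phase, in electronic energy with zero-point energy, above the separated molecules. Enthalpy brings a 5.9 kcal/mol barrier at ωB97M-V/def2-TZVP//B3LYP-D3(BJ)/def2-SVP in the gas phase, in enthalpy, above the separated molecules. The harmonic free energy stands at an 18.8 kcal/mol barrier at ωB97M-V/def2-TZVP//B3LYP-D3(BJ)/def2-SVP in the gas phase, in free energy (harmonic, 1 atm), above the separated molecules. Treating the low modes differently brings a 19.4 kcal/mol barrier at ωB97M-V/def2-TZVP//B3LYP-D3(BJ)/def2-SVP in the gas phase, in free energy (low modes after Grimme, 1 atm), above the separated molecules.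

A free energy's standard state is the reference pressure or concentration assigned to each molecule, and for dissolved molecules it is a fixed concentration. On that footing the harmonic treatment brings a 16.9 kcal/mol barrier at ωB97M-V/def2-TZVP//B3LYP-D3(BJ)/def2-SVP in the gas phase, in free energy (harmonic, 1 M), above the separated molecules. The low-mode treatment brings a 17.5 kcal/mol barrier at ωB97M-V/def2-TZVP//B3LYP-D3(BJ)/def2-SVP in the gas phase, in free energy (low modes after Grimme, 1 M), above the separated molecules.

Now hold the structures still and change only the method. One set of structures, the saddle point and the minima on both sides as optimised at B3LYP-D3(BJ)/def2-SVP, gives a barrier in electronic energy above the separated molecules in the gas phase of 2.5 kcal/mol at B3LYP-D3(BJ)/def2-SVP, 9.2 kcal/mol at B3LYP/6-31G(d), 4.4 kcal/mol at M06-2X/6-311+G(d,p), 2.8 kcal/mol at M06-2X/6-31G(d) and 5.3 kcal/mol at ωB97M-V/def2-TZVP.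

These values can also be read one at a time against the method that optimised the geometries. Take the smaller basis with the first functional: going from B3LYP-D3(BJ)/def2-SVP to B3LYP/6-31G(d)//B3LYP-D3(BJ)/def2-SVP, in electronic energy in the gas phase, raises the barrier, counted from the separated molecules, by 6.7 kcal/mol (this shift includes the effect of dropping the dispersion correction). The step also offers this comparison: going from B3LYP-D3(BJ)/def2-SVP to M06-2X/6-311+G(d,p)//B3LYP-D3(BJ)/def2-SVP, in electronic energy in the gas phase, raises the barrier, counted from the separated molecules, by 1.9 kcal/mol. Then, with the smaller basis on that same functional, going from B3LYP-D3(BJ)/def2-SVP to M06-2X/6-31G(d)//B3LYP-D3(BJ)/def2-SVP, in electronic energy in the gas phase, moves the barrier, counted from the separated molecules, by 0.3 kcal/mol: the two values count as about the same.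

Where does the step lead? The step has a reaction energy of -65.1 kcal/mol at B3LYP-D3(BJ)/def2-SVP in the gas phase, in electronic energy, between the minima at the two ends of the path. It also has a reaction energy of -73.3 kcal/mol at ωB97M-V/def2-TZVP//B3LYP-D3(BJ)/def2-SVP in the gas phase, in electronic energy, between the minima at the two ends of the path.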